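`C=CC[N+:7](=[CH2:1])[O-:3].C[C:6](C(F)(F)F)=[CH2:5]>>C=CC[N:7]1[CH2:1][C@@:6](C)(C(F)(F)F)[CH2:5][O:3]1`

`C=CC[N+:7](=[CH2:1])[O-:3].CO[C:6](C)=[CH2:5]>>C=CC[N:7]1[CH2:1][C@:6](C)(OC)[CH2:5][O:3]1`

The two reactions drawn here belong to one class: read from left to right, each is a 1,3-dipolar cycloaddition of a nitrone to an alkene.

What stays the same in the trifluoromethyl member and the methoxy member is the nitrone, the set of reacting atoms and the bonds that change. In the nitrone, the methylene carbon C1 is doubly bonded to N7, which bears a formal positive charge, and O3, singly bonded to N7, bears a formal negative charge. An allyl group on N7 stands outside the reacting atoms, and its carbon-carbon double bond appears intact in the products. The partner in each member is an alkene with a terminal methylene carbon, C5, and a disubstituted carbon, C6, which carries a methyl group and a second group. Two bonds form: C1-C6 and O3-C5. C1-N7 drops to a single bond, and C6-C5 drops to a single bond. The one group that is changed sits directly on C6, an atom of a new bond: a trifluoromethyl group, attached through its carbon, in the trifluoromethyl member, and a methoxy group, attached through its oxygen, in the methoxy member. Each product is a neutral five-membered ring, an isoxazolidine, running from N7 through C1, C6, C5 and O3 back to N7. In it, C6 bears C1, C5, the methyl group and the changed group.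

The level and the medium stay the same throughout: B3LYP-D3(BJ)/def2-SVP, in the gas phase; no lower barrier is named where the two lie within 1.0 kcal/mol; each structure is optimised at B3LYP-D3(BJ)/def2-SVP, and the harmonic frequencies are computed on it at the same level; for either member a barrier is the height above the separated molecules; for the free energies every molecule counts as an ideal gas at 1 atm and 298.15 K; from two separated molecules a barrier in free energy also counts the free motion that is lost when the two move as one at the saddle point, which the electronic energy leaves out.

In electronic energy the barrier is 5.5 kcal/mol for the trifluoromethyl member and 15.4 kcal/mol for the methoxy member: the trifluoromethyl member has the lower barrier, by 9.9 kcal/mol.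

For the trifluoromethyl member the barrier in free energy is 20.1 kcal/mol, for the methoxy member it is 29.3 kcal/mol: the two lie 9.2 kcal/mol apart, and the trifluoromethyl member has the lower barrier.

The change from electronic energy to free energy moves the trifluoromethyl member's barrier by +14.6 kcal/mol and the methoxy member's by +13.9 kcal/mol: the gap (the methoxy member's barrier less the trifluoromethyl member's) goes from +9.9 kcal/mol to +9.2 kcal/mol and so moves by 0.7 kcal/mol.

Across 211 counted pairs of 286 reactions in this class, the same change of the kind of energy moves a barrier by 14.6 kcal/mol in the median and a pair's gap by 0.5 kcal/mol, sizes without sign; eight of ten gaps move by 0.8 kcal/mol or less; counted over the 136 pairs whose gap is called in electronic energy: the same order in free energy in 116, the other order in none, too close to call in 20; this pair is among those counted.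

With a further pair of the class in view, take the gap in electronic energy as the estimate of the gap in free energy, usually to within 0.8 kcal/mol; against a gap's 0.5 kcal/mol, a barrier's own median move is 14.6 kcal/mol: twice as much or more; none of these numbers says how accurate the harmonic treatment is.

For this pair the gap's move is 0.7 kcal/mol: within the 0.8 kcal/mol that covers eight cases of ten; the order of the two holds, with the trifluoromethyl member the lower in electronic energy as in free energy.

How often such an estimate holds was counted on some computed cases of the class; for further cases it may hold less often.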